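In `[CH2:5]=[N+:1]=[N-:8].C/[N:3]=[CH:7]/CC(F)F>>C[N:3]1[N:8]=[N:1][CH2:5][C@H:7]1CC(F)F`, the carbon C5 of diazomethane bears two hydrogens, N3 of the imine bears a methyl group, and C7 of the imine bears one hydrogen and a difluoroethyl chain. The step drawn here, read from left to right, is a 1,3-dipolar cycloaddition of a diazo compound to an imine. The diazo compound is an open chain of three atoms, C5, N1 and N8, drawn with the double bonds C5-N1 and N1-N8, a formal positive charge on the central N1 and a formal negative charge on the terminal N8. Its carbon end C5 is a methylene group that carries hydrogens alone. The imine holds the double bond C7-N3, with the methyl group and the chain drawn trans across it. One methylene group lies between C7 and the carbon that bears the two fluorines, so neither fluorine sits on a reacting atom. Two bonds form in this step: C5-C7 joins the carbon of the diazo compound to the carbon of the imine, and N8-N3 joins the terminal nitrogen to the imine nitrogen. At the saddle point the reacting atoms C5, N1, N8, N3 and C7 form a ring of five atoms. C5-N1 drops to a single bond, and C7-N3 drops to a single bond. N1 and N8 are drawn with a double bond on both sides of the arrow, and the product carries neither formal charge. The product holds a new five-membered ring, in which N3 bears its methyl group and C7 is a stereocentre with its hydrogen and the difluoroethyl chain. On geometries from B3LYP-D3(BJ)/def2-SVP throughout: electronic energies in the gas phase, with barriers from the separated molecules. This step's barrier is 20.3 kcal/mol at B3LYP/def2-SVP and 13.3 kcal/mol at B3LYP-D3(BJ)/def2-SVP: it moves by -7.0 kcal/mol. Its class, 46 steps computed alike, has a median of -8.5 kcal/mol for that change, with eight of ten from -10.2 kcal/mol to -6.5 kcal/mol: this step lies inside that span. The barrier at B3LYP/def2-SVP with the class's median added came within 2.0 kcal/mol of the barrier at B3LYP-D3(BJ)/def2-SVP in eight of ten or more of these steps: allow for as much on a next step of the class. For this step too the sum came within the allowance: 11.8 kcal/mol, 1.5 kcal/mol from its barrier at B3LYP-D3(BJ)/def2-SVP; taken as it is, the barrier at B3LYP/def2-SVP misses that at B3LYP-D3(BJ)/def2-SVP by 7.0 kcal/mol; this step is itself among the 46 steps counted.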